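`C[Se@:7](=[O:5])[C:2]1(c2c(F)c(F)c(F)c(F)c2F)CCC[CH2:1]1`

The bonds to be made and broken are H1-O5, which forms, and H1-C1 and C2-Se7, which break, in the reaction `C[Se@:7](=[O:5])[C:2]1(c2c(F)c(F)c(F)c(F)c2F)CCC[CH2:1]1>>C[Se:7][OH:5].Fc1c(F)c(F)c([C:2]2=[CH:1]CCC2)c(F)c1F`. The step drawn here, read from left to right, is a selenoxide syn elimination. The reactant `C[Se@:7](=[O:5])[C:2]1(c2c(F)c(F)c(F)c(F)c2F)CCC[CH2:1]1` is one neutral molecule, and its selenium atom Se7 carries three groups: a methyl group, the oxygen O5 by a double bond, and the ring carbon C2. That ring is a cyclopentane, five carbons as drawn, with C1 and C2 as neighbours in it. C2 is a quaternary carbon: besides Se7, C1 and its other ring neighbour, a methylene carbon, it bears a pentafluorophenyl group, with a fluorine on each of the five free positions of the benzene ring. C1 is a methylene carbon, and H1 is one of its two hydrogens. At the saddle point the reacting atoms C1, C2, Se7, O5 and H1 form a ring of five atoms. Two molecules come out of the step. In `C[Se:7][OH:5]`, Se7-O5 drops to a single bond, and Se7 now bears the methyl group and a hydroxyl group. In `Fc1c(F)c(F)c([C:2]2=[CH:1]CCC2)c(F)c1F`, C1-C2 rises to a double bond: the ring is now a cyclopentene, with the pentafluorophenyl group on C2 and one hydrogen on C1.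

Barriers from the reactant at its lowest located minimum, in electronic energy, in the gas phase, on geometries optimised at B3LYP-D3(BJ)/def2-SVP. +9.4 kcal/mol: by so much this step's barrier moves from B3LYP-D3(BJ)/def2-SVP, 10.8 kcal/mol, to ωB97M-V/def2-TZVP, 20.2 kcal/mol. Among the 151 steps of its class computed alike the median move is +7.8 kcal/mol; between +6.2 kcal/mol and +9.4 kcal/mol lie eight of ten: this step lies at the upper edge of that span. On a next step computed alike the B3LYP-D3(BJ)/def2-SVP barrier and the class's median together estimate the barrier that ωB97M-V/def2-TZVP would give, allowance 1.6 kcal/mol: in eight of ten cases or more a counted step stayed within the allowance. Left as they are, this step's two barriers are 9.4 kcal/mol apart; the class's median added gives a sum of 18.6 kcal/mol, 1.6 kcal/mol away: within the allowance. This step belongs to the 151 steps counted.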